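`O=[C:7]1[O:1][CH2:4][C@H:8]1OC(F)(F)F>>O=[C:7]=[O:1].FC(F)(F)O[CH:8]=[CH2:4]`

`CN(C)C(=O)[C@H:8]1[CH2:4][O:1][C:7]1=O>>CN(C)C(=O)[CH:8]=[CH2:4].O=[C:7]=[O:1]`

Taken from left to right as drawn, the one reaction is a loss of carbon dioxide from a beta-lactone ([2+2] cycloreversion to an alkene) and so is the other.

The single change between the two structures is the group on C8: the trifluoromethoxy member carries a trifluoromethoxy group there, bound through its oxygen, and the dimethylcarbamoyl member carries a dimethylcarbamoyl group, bound through its carbonyl carbon. On the left-hand side of each reaction stands one molecule, a beta-lactone with a four-membered ring. That ring is made up of the carbonyl carbon C7, the ring oxygen O1, the methylene carbon C4 and C8. On the right-hand side of each reaction stand two molecules, carbon dioxide and an alkene. The carbon dioxide holds C7 and O1, and the alkene holds C8 and C4. For both members the bonds C8-C7 and C4-O1 are gone from the right-hand side, and the ring is gone with them. C8-C4 rises to a double bond, and O1-C7 rises to a double bond. The changed group sits directly on an atom whose bonds change, on both sides: on the ring carbon C8 of the beta-lactone, and on C8 as one of the two alkene carbons. The carbon dioxide carries no part of it.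

The same structures, those optimised in the gas phase, are used in both media; a difference of 1.0 kcal/mol or less is too close to call; above that, the lower reaction energy is the more negative or less positive one; both reaction energies are defined alike: the difference between the separate, relaxed molecules of the two sides, with the left-hand side subtracted; neither the kind of energy nor the level changes: each number is an electronic reaction energy at B3LYP-D3(BJ)/def2-SVP.

The trifluoromethoxy member has a reaction energy of -16.7 kcal/mol in the gas phase, the dimethylcarbamoyl member one of -8.5 kcal/mol; the difference comes to 8.2 kcal/mol, and the lower value belongs to the trifluoromethoxy member.

Taken in a conductor-like polarizable continuum model of acetonitrile, the reaction energy is -13.5 kcal/mol in the trifluoromethoxy member's case and -7.7 kcal/mol in the dimethylcarbamoyl member's; the difference comes to 5.8 kcal/mol, and the lower value belongs to the trifluoromethoxy member.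

The dimethylcarbamoyl member's reaction energy less the trifluoromethoxy member's equals the energy of an exchange on paper, in which the dimethylcarbamoyl member's reaction runs forwards and the trifluoromethoxy member's backwards.

As the medium changes, the trifluoromethoxy member's reaction energy shifts by +3.2 kcal/mol, the dimethylcarbamoyl member's by +0.8 kcal/mol; the difference between the two changes by 2.4 kcal/mol, from +8.2 kcal/mol to +5.8 kcal/mol.

For this class the count runs over 196 pairs, which draw on 106 reactions: a pair's difference changes by a median of 0.6 kcal/mol, against 2.7 kcal/mol for a reaction energy alone, both as sizes; in eight pairs out of ten the change is 1.0 kcal/mol or less; of 140 pairs with a lower member in the gas phase, that member is still the lower in the conductor-like model of acetonitrile in 120, the other one in none, and the call is too close in 20; this pair is part of that count.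

If a further pair from the class is to be judged, carry the difference in the gas phase over unchanged; eight times out of ten the difference in the conductor-like model of acetonitrile lies within 1.0 kcal/mol of that; in 120 of the 140 ranked pairs the lower member stays the same; the 0.6 kcal/mol of a difference compares with 2.7 kcal/mol for a reaction energy on its own: at least double; agreement between the two settings is counted; the accuracy of the continuum model is a separate matter.

The rule, applied to this pair, misses by 2.4 kcal/mol, outside the 1.0 kcal/mol allowed; and the trifluoromethoxy member keeps the lower reaction energy from the gas phase to the conductor-like model of acetonitrile.

How often such an estimate holds was counted on some computed cases of the class; for further cases it may hold less often.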